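What sits on the atoms that react, and what has to be known before anything can be said about them? The drawing comes before any number. Take the acetoxymethyl member as drawn: `C[C:1]1=[CH:4]C[CH:3]=[CH:7]1.CC(=O)OC[CH:8]=[O:5]>>CC(=O)OC[C@@H:8]1[C@H:3]2C[C@H:4]([C:1](C)=[CH:7]2)[O:5]1`. The diene `C[C:1]1=[CH:4]C[CH:3]=[CH:7]1` is common to all four members. Its ring holds five carbons. C3 and C4 are the two ends of the diene, each bearing one hydrogen and each bonded to the ring methylene. C1 bears the methyl group and is bonded to C4, while C7 is bonded to C3 and to C1. The partner is an aldehyde, here `CC(=O)OC[CH:8]=[O:5]`: C8 carries one hydrogen and the group that varies, and O5 is bonded to C8 alone.

Which bonds are at stake? Two bonds form, C3-C8 and C4-O5, and the reacting atoms make a ring of six atoms at the transition state. C1-C4 drops to a single bond, as do C3-C7 and C8-O5, and C7-C1 rises to a double bond.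

What differs from member to member? In all four, the atom that joins the varied group to C8 is a carbon, and the question is what that carbon bears. In `O=CC(F)F`, the difluoromethyl member, it bears two fluorine atoms. In `O=CC1OCCO1`, the 1,3-dioxolan-2-yl member, it bears two oxygen atoms, both within a five-membered ring. In `CC(=O)OCC=O`, the acetoxymethyl member, it bears one oxygen, which belongs to an ester group. In `CCCC=O`, the propyl member, it bears carbon and hydrogen alone. The drawings thus give three groups: two atoms other than carbon and hydrogen on that carbon, one such atom, and none.

What would one expect from the structures alone? The forecaster reasoned that the group on C8 would decide the ranking. It reasoned that groups pulling electrons away from C8 would lower the barrier and that donating alkyl groups would raise it. The forecaster expected that the two fluorines would leave the carbonyl the poorest in electrons of the set and give the difluoromethyl member the lowest barrier. The forecaster judged that oxygen would withdraw less than fluorine, which would put the 1,3-dioxolan-2-yl member second. The acetoxymethyl member should come third, because a single oxygen on that carbon would pull on C8 more weakly. The forecaster expected that the propyl member would have the highest barrier, because its chain would donate electron density into the carbonyl.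

What can test all this? Energies can, once their terms are fixed. What follows is electronic energy at ωB97M-V/def2-TZVP on geometries from B3LYP-D3(BJ)/def2-SVP in the gas phase, with each barrier counted from the separated molecules, wherever nothing else is named.

How high is each barrier? The blind forecast that the barriers would rise in the order the difluoromethyl member, the 1,3-dioxolan-2-yl member, the acetoxymethyl member and the propyl member holds as far as the calculation tells them apart: in rising order of the barrier in electronic energy above the separated molecules at ωB97M-V/def2-TZVP//B3LYP-D3(BJ)/def2-SVP in the gas phase: the difluoromethyl member, 13.0 kcal/mol, and the 1,3-dioxolan-2-yl member, 13.5 kcal/mol, about the same; the acetoxymethyl member, 18.2 kcal/mol; the propyl member, 22.1 kcal/mol. How wide is the whole span? The four members cover a range of 9.1 kcal/mol between the lowest and the highest value of the barrier in electronic energy above the separated molecules at ωB97M-V/def2-TZVP//B3LYP-D3(BJ)/def2-SVP in the gas phase in the series. Does a second functional on the same structures give a span of its own? Its figure is a range of 9.5 kcal/mol between the lowest and the highest value of the barrier in electronic energy above the separated molecules at B3LYP-D3(BJ)/def2-SVP in the gas phase in the series.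

Now the reaction energies. In rising order of the reaction energy in electronic energy between the separate, relaxed molecules of the two sides at ωB97M-V/def2-TZVP//B3LYP-D3(BJ)/def2-SVP in the gas phase: the difluoromethyl member, -19.8 kcal/mol; the 1,3-dioxolan-2-yl member, -16.7 kcal/mol; the acetoxymethyl member, -14.8 kcal/mol; the propyl member, -11.6 kcal/mol. Does the reaction energy go along with the barrier here?

Among the four members, in every pair that differs in both, the lower barrier in electronic energy above the separated molecules at ωB97M-V/def2-TZVP//B3LYP-D3(BJ)/def2-SVP in the gas phase goes with the lower reaction energy between the separate, relaxed molecules of the two sides.

The remaining questions concern the transition state itself. By bond order is meant the Wiberg bond order in the IAO basis, by charge the IAO charge, at B3LYP-D3(BJ)/def2-SVP. Where on the path does that point lie? The transition state is central in all four members.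

How far has each new bond come there? Begin with the acetoxymethyl member. C3-C8 has covered 53% of the way to its product bond order at the transition state of the acetoxymethyl member, and C4-O5 has covered 34% of the way to its product bond order. The difluoromethyl member is next. C3-C8 has covered 52% of the way to its product bond order at the transition state of the difluoromethyl member, and C4-O5 has covered 32% of the way to its product bond order. What of the propyl member? C3-C8 has covered 53% of the way to its product bond order at the transition state of the propyl member, and C4-O5 has covered 36% of the way to its product bond order. That leaves the 1,3-dioxolan-2-yl member. C3-C8 has covered 56% of the way to its product bond order at the transition state of the 1,3-dioxolan-2-yl member, and C4-O5 has covered 30% of the way to its product bond order.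

One quantity remains to be asked about: the charges on the atoms of the forming ring. What does the oxygen carry? In rising order of the charge on O5 at the transition state: the 1,3-dioxolan-2-yl member, -0.51 e; the acetoxymethyl member, -0.48 e, and the propyl member, -0.48 e, and the difluoromethyl member, -0.47 e, about the same. What does C3, the diene end that meets C8, carry? The optimised structures have -0.15 e on C3 at the transition state of the acetoxymethyl member, -0.13 e on C3 at the transition state of the difluoromethyl member and -0.14 e on C3 at the transition state of the 1,3-dioxolan-2-yl member. Beside these stands -0.14 e on C3 at the transition state of the propyl member. And C8 itself, the atom that bears the varied group? The calculation places 0.14 e on C8 at the transition state of the acetoxymethyl member, 0.12 e on C8 at the transition state of the difluoromethyl member and 0.12 e on C8 at the transition state of the 1,3-dioxolan-2-yl member. The set closes with 0.15 e on C8 at the transition state of the propyl member.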